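The bonds that have to be made and broken can all be read from one line: `COC(OC)[C-:5]([CH:6]=[CH2:2])[N+:8](C)=[CH2:1]>>COC(OC)[C:5]1=[CH:6][CH2:2][CH2:1][N:8]1C`. C1-C2 is the one bond that forms, and no bond is lost outright between the drawn structures; the other three changes are changes of order. C5-C6 rises to a double bond. N8-C1 drops to a single bond. C6-C2 drops to a single bond.

On the left stands `C=C[C-](C(OC)OC)[N+](=C)C`, an open chain with two formal charges, and on the right stands `COC(OC)C1=CCCN1C`, a neutral ring. The step drawn here, read from left to right, is a 1,5-electrocyclisation of a C-vinyl azomethine ylide.

Take the starting material atom by atom. C5 carries the formal negative charge and has three neighbours: C6, N8 and the carbon of a dimethoxymethyl group, which bears two methoxy groups and one hydrogen. N8 carries the formal positive charge and also has three substituents: C5, a methyl group, and C1 through a double bond. C1 is a bare methylene end, with two hydrogens and N8 on it and nothing else. C6 bears one hydrogen, and C2 is a second methylene end, doubly bonded to C6. Walk along the chain and the order of the atoms is C2, C6, C5, N8, C1, with a methylene carbon at each end. Those two end carbons are the atoms that join.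

In the product the same atoms make a ring of five: N8, C1, C2, C6 and C5, one nitrogen and four carbons. The one double bond of the ring lies between C5 and C6. C1 and C2 are now ring methylene groups, each still with its two hydrogens, and C6 keeps its one hydrogen, so no hydrogen moves. The methyl group stays on N8 and the dimethoxymethyl group stays on C5, which places both substituents on the ring right next to each other. Neither group has a bond on the list of those that change. Both formal charges are gone: N8 now has three single bonds, to C5, C1 and the methyl carbon, and C5 has its double bond to C6, a single bond to N8 and its single bond to the dimethoxymethyl carbon.

A bond's progress is the share made of its change in Wiberg bond order from end to end of the path; the energies, electronic, in the gas phase, at B3LYP-D3(BJ)/def2-SVP, count from the minimum at the reactant end of the path. 10.1 kcal/mol is the barrier, -39.9 kcal/mol the reaction energy. The saddle point in numbers: C1-C2 2.44 Å (bond order 0.44). There the forming bond has come 33% of its way; in its class, 95 steps computed alike, the median is 31% and eight of ten lie between 30% and 33%: this step lies at the upper edge of that span, within a point of its end. Halved at the median of their reaction energies, -40.9 kcal/mol, these steps show a median of 31% at the saddle points of the more downhill half and of 32% in the other half: within a point of each other: in this class the two halves do not part; this step is of the less downhill half. Three classes computed alike, in the order of their median reaction energies, each with that median and with the median of how far the bonds have come at its saddle points: this step's class, 95 steps: -40.9 kcal/mol, 31%; an uncatalysed four-centre hydrosilylation of carbon dioxide, 39 steps: -12.1 kcal/mol, 49%; a [2,3]-sigmatropic rearrangement of a propargylic sulfenate to an allenyl sulfoxide, 72 steps: +4.1 kcal/mol, 50%. On a next step of this step's class allow for 2 points to either side of the class's median: eight of ten or more of its steps lie within that. At the more reliable ωB97M-V/def2-TZVP the median reaction energy for the [2,3]-sigmatropic rearrangement of a propargylic sulfenate to an allenyl sulfoxide would be about -4 kcal/mol in place of +4.1 kcal/mol, so over half of the steps counted for it are downhill, not uphill.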